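I look at the drawn structures first. I read the ring `COC(=O)[c:9]1oc(=O)[cH:2][cH:3][cH:7]1` and the alkyne `C[C:6]#[CH:4]`. C9 carries the ester group and is bonded to the ring oxygen. C2 sits next to the lactone carbonyl. C6 carries the methyl group, and C4 carries a hydrogen. Drawn as a whole, the step is `COC(=O)[c:9]1oc(=O)[cH:2][cH:3][cH:7]1.C[C:6]#[CH:4]>>COC(=O)[C@:9]12OC(=O)[C@H:2]([CH:3]=[CH:7]1)[CH:4]=[C:6]2C`.

As drawn, from left to right, this step is a Diels-Alder reaction of a 2-pyrone with an alkyne.

I count two new bonds: C2-C4 forms and C9-C6 forms. C3-C7 rises to a double bond. C2-C3 drops to a single bond, and C7-C9 drops to a single bond. The triple bond of the alkyne ends as a ring double bond. The lactone stays in the product as a bridge.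

Now I weigh the cost. The forecaster reasoned that an alkyne would be a poorer partner than an alkene. It expected the pyrone to give up its delocalization and to take on a bridged geometry. Therefore the forecaster expected a barrier above that of a simple diene plus alkene. I turn to the energy of the whole step. The forecaster reasoned that two new sigma bonds would outweigh the two pi bonds spent. It expected the lost delocalization and the bicyclic lactone with its quaternary bridgehead to offset part of that gain. The forecaster concluded that the step would run downhill with part of the gain lost.

I need a number for the climb. Unless something else is named, an energy here is an electronic energy at ωB97M-V/def2-TZVP on geometries from B3LYP-D3(BJ)/def2-SVP in the gas phase, and a barrier is counted from the separated molecules. The calculation arrives at a barrier of 23.1 kcal/mol in electronic energy above the separated molecules at ωB97M-V/def2-TZVP//B3LYP-D3(BJ)/def2-SVP in the gas phase. On the height of the saddle point, the blind forecast of 28.0 kcal/mol for the barrier in electronic energy above the separated molecules at ωB97M-V/def2-TZVP//B3LYP-D3(BJ)/def2-SVP in the gas phase lies 4.9 kcal/mol over the calculated value.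

I keep the structures and change the method. Keeping the structures of the saddle point and of the minima on both sides as B3LYP-D3(BJ)/def2-SVP gave them, the barrier in electronic energy above the separated molecules in the gas phase is 18.3 kcal/mol at B3LYP-D3(BJ)/def2-SVP, 17.9 kcal/mol at B3LYP-D3(BJ)/6-31G(d), 15.8 kcal/mol at PBE0-D3(BJ)/def2-SVP, 24.5 kcal/mol at ωB97X-D/6-311+G(d,p) and 23.1 kcal/mol at ωB97M-V/def2-TZVP. I take the geometry's own method as my reference. First comes the change of basis set: set against B3LYP-D3(BJ)/def2-SVP, B3LYP-D3(BJ)/6-31G(d)//B3LYP-D3(BJ)/def2-SVP moves the barrier, counted from the separated molecules, by 0.4 kcal/mol, which counts as about the same, both in electronic energy in the gas phase. Next I change the functional: set against B3LYP-D3(BJ)/def2-SVP, PBE0-D3(BJ)/def2-SVP//B3LYP-D3(BJ)/def2-SVP lowers the barrier, counted from the separated molecules, by 2.5 kcal/mol, both in electronic energy in the gas phase. The third comparison changes both: set against B3LYP-D3(BJ)/def2-SVP, ωB97X-D/6-311+G(d,p)//B3LYP-D3(BJ)/def2-SVP raises the barrier, counted from the separated molecules, by 6.2 kcal/mol, both in electronic energy in the gas phase.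

Solvent comes last, with two continuum models for each of two solvents. I start here: going from the gas phase to a conductor-like polarizable continuum model of acetonitrile at B3LYP-D3(BJ)/def2-SVP, in electronic energy, raises the barrier, counted from the separated molecules, by 1.5 kcal/mol. With the second model, going from the gas phase to the SMD (solvation model based on density) continuum model of acetonitrile at B3LYP-D3(BJ)/def2-SVP, in electronic energy, raises the barrier, counted from the separated molecules, by 1.5 kcal/mol. I switch solvent: going from the gas phase to a conductor-like polarizable continuum model of toluene at B3LYP-D3(BJ)/def2-SVP, in electronic energy, moves the barrier, counted from the separated molecules, by 0.8 kcal/mol, which counts as about the same. The second model answers too: going from the gas phase to the SMD (solvation model based on density) continuum model of toluene at B3LYP-D3(BJ)/def2-SVP, in electronic energy, raises the barrier, counted from the separated molecules, by 1.1 kcal/mol.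

Now I follow the step to its end. The path ends at a reaction energy of -32.6 kcal/mol in electronic energy between the minima at the two ends of the path at ωB97M-V/def2-TZVP//B3LYP-D3(BJ)/def2-SVP in the gas phase. The geometry's own method gives a reaction energy of -27.5 kcal/mol in electronic energy between the minima at the two ends of the path at B3LYP-D3(BJ)/def2-SVP in the gas phase. The separated molecules give a reaction energy of -37.0 kcal/mol in electronic energy between the separate, relaxed molecules of the two sides at ωB97M-V/def2-TZVP//B3LYP-D3(BJ)/def2-SVP in the gas phase. The blind forecast of -22.0 kcal/mol for the reaction energy in electronic energy between the separate, relaxed molecules of the two sides at ωB97M-V/def2-TZVP//B3LYP-D3(BJ)/def2-SVP in the gas phase lies 15.0 kcal/mol over the calculated value.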